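The first partner, `CC(=O)[CH:2]=[N+:8]=[N-:1]`, carries an acetyl group on C2; C2 is drawn with a double bond to N8, and N8 with a double bond to the terminal N1. N8 bears the formal positive charge and N1 the formal negative one. The second partner, `CS[C:6](C)=[CH2:3]`, is an alkene whose C3 is an unsubstituted methylene end, while C6 holds both a methyl group and a methylthio group.

The product is `CS[C@@:6]1(C)[N:1]=[N:8][C@@H:2](C(C)=O)[CH2:3]1`. Its ring has five members: C6, N1, N8, C2 and C3. Two bonds form, C2-C3 and N1-C6. C2-N8 drops to a single bond and C3-C6 drops to a single bond. In the ring, C6 keeps its methyl and methylthio groups and C2 keeps its acetyl group, and both are now stereocentres. At the transition state the reacting atoms form a ring of five atoms, and the acetyl group's carbonyl is turned s-trans to the reacting C2-N8 double bond.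

Three things are open. Does the ring close in one go, or is there a halt on the way? Where on the path does the transition state lie? And how high is the climb?

Some conventions come before any number. For the energies, the level is B3LYP-D3(BJ)/def2-SVP in the gas phase and the energies are given in electronic energy, unless something else is named; a barrier is counted from the complex of the two partners. For the bonds, the bond orders are of Wiberg's kind, in the IAO basis.

On the matter of a halt, the path has a single stage.

Now to the climb itself, with an eye on the two gaps that have to close, one between the acetyl-bearing carbon and the methylene end, the other between the terminal nitrogen and the sulfur-bearing carbon. In the calculation, 27% into the stretch of the path in which the bonds change, the electronic energy at B3LYP-D3(BJ)/def2-SVP in the gas phase stands at 19.5 kcal/mol above the complex of the two partners; C2-C3 is 2.31 Å long (bond order 0.24), N1-C6 is 2.36 Å long (0.19).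

Where is the top? According to the computed path, the transition state lies at 37% of the stretch of the path in which the bonds change. In terms of the bonds, judged by how far the bond changes have come, the transition state is early.

What do the two gaps look like beyond the top? The same two distances and bond orders are the things to read. There, 49% into the stretch of the path in which the bonds change, the electronic energy at B3LYP-D3(BJ)/def2-SVP in the gas phase stands at 18.6 kcal/mol above the complex of the two partners; C2-C3 is 2.04 Å long (bond order 0.57), N1-C6 is 2.15 Å long (0.45).

How far along does each new bond reach the middle of its change? For the carbon-carbon bond, C2-C3 reaches half of its change at 45% of the stretch of the path in which the bonds change. For the nitrogen-carbon bond, N1-C6 reaches half of its change at 51% of that stretch.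

That leaves the height of the climb. The path's own top corresponds to a barrier of 21.0 kcal/mol in electronic energy above the complex of the two partners at B3LYP-D3(BJ)/def2-SVP in the gas phase. On the same geometry, the second method yields a barrier of 23.4 kcal/mol in electronic energy above the complex of the two partners at ωB97M-V/def2-TZVP//B3LYP-D3(BJ)/def2-SVP in the gas phase.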